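On the alkene side of `[N-:1]=[N+:3]=[O:9].C/[CH:2]=[CH:4]/C1OCCO1>>C[C@H:2]1[O:9][N:3]=[N:1][C@@H:4]1C1OCCO1`, C2 carries a methyl group and C4 carries a dioxolane ring, attached through the ring carbon that stands between the two ring oxygens. Nitrous oxide offers N1 at one end, with the formal negative charge, N3 in the middle, with the formal positive charge, and O9 at the other end.

The drawn product tells which end goes where. O9 is bonded to C2 and N1 to C4, so the oxygen lies next to the carbon with the methyl group and the terminal nitrogen next to the carbon with the dioxolane ring. O9-C2 and N1-C4 are the two new bonds. C2-C4 drops to a single bond, and O9-N3 drops to a single bond.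

The step drawn here, read from left to right, is a 1,3-dipolar cycloaddition of nitrous oxide to an alkene.

On what structures do the energies rest? The saddle point and the minima on both sides were optimised at B3LYP-D3(BJ)/def2-SVP, and each of the three further levels is a single point on those structures. At the saddle point, the reacting atoms form a ring of five atoms.

How high is the barrier, and how far apart in energy do the two sides lie? The setting, unless another is named: electronic energy, B3LYP-D3(BJ)/def2-SVP, the gas phase, with a barrier measured from the separated molecules. The step faces a 22.2 kcal/mol barrier above the separated molecules, in electronic energy at B3LYP-D3(BJ)/def2-SVP in the gas phase. Its two sides are set apart by a reaction energy that comes to -10.9 kcal/mol between the separate, relaxed molecules of the two sides, in electronic energy at B3LYP-D3(BJ)/def2-SVP in the gas phase.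

What part does the dispersion term play in that barrier? At B3LYP-D3(BJ)/def2-SVP, in electronic energy, the D3(BJ) dispersion term lowers the barrier, counted from the separated molecules, by 4.9 kcal/mol. With the term taken away, the calculation arrives at a 27.1 kcal/mol barrier above the separated molecules, in electronic energy at B3LYP/def2-SVP//B3LYP-D3(BJ)/def2-SVP in the gas phase. For the two sides, the same single point supplies a reaction energy that comes to -6.4 kcal/mol between the separate, relaxed molecules of the two sides, in electronic energy at B3LYP/def2-SVP//B3LYP-D3(BJ)/def2-SVP in the gas phase.

What happens with a change of basis set alone, the dispersion term kept in place? The step now stands at a 20.6 kcal/mol barrier above the separated molecules, in electronic energy at B3LYP-D3(BJ)/6-31G(d)//B3LYP-D3(BJ)/def2-SVP in the gas phase. Between its two sides lies a reaction energy that comes to -14.8 kcal/mol between the separate, relaxed molecules of the two sides, in electronic energy at B3LYP-D3(BJ)/6-31G(d)//B3LYP-D3(BJ)/def2-SVP in the gas phase. Going from B3LYP-D3(BJ)/def2-SVP to B3LYP-D3(BJ)/6-31G(d)//B3LYP-D3(BJ)/def2-SVP, in electronic energy in the gas phase, lowers the barrier, counted from the separated molecules, by 1.6 kcal/mol.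

One question remains: what does a level with another functional and another basis set give on these same structures? The saddle point there lies at a 26.9 kcal/mol barrier above the separated molecules, in electronic energy at M06-2X/6-311+G(d,p)//B3LYP-D3(BJ)/def2-SVP in the gas phase. The two sides of the step come out with a reaction energy that comes to -16.2 kcal/mol between the separate, relaxed molecules of the two sides, in electronic energy at M06-2X/6-311+G(d,p)//B3LYP-D3(BJ)/def2-SVP in the gas phase. Set against the level of the geometry, going from B3LYP-D3(BJ)/def2-SVP to M06-2X/6-311+G(d,p)//B3LYP-D3(BJ)/def2-SVP, in electronic energy in the gas phase, raises the barrier, counted from the separated molecules, by 4.7 kcal/mol.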